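`COC(=O)[C@:3]12C[C@@H](c3nccs3)[C@H:6]([CH:7]=[CH:2]1)[O:4][C:1]2=O`

A methyl ester sits on C3, and a thiazole ring sits on the carbon next to C6, in the step as drawn: `COC(=O)[C@:3]12C[C@@H](c3nccs3)[C@H:6]([CH:7]=[CH:2]1)[O:4][C:1]2=O>>COC(=O)[C:3]1=[CH:2][CH:7]=[CH:6][C@H](c2nccs2)C1.O=[C:1]=[O:4]`. As drawn, from left to right, this step is a retro-Diels-Alder loss of carbon dioxide from the bicyclic adduct of a 2-pyrone and an alkene.

The reactant `COC(=O)[C@:3]12[CH:2]=[CH:7][C@H:6]([O:4][C:1]1=O)[C@H](c1nccs1)C2` is a bridged lactone. C3 and C6 are its two bridgeheads, and three bridges of two atoms each run between them. One bridge is the double bond C2-C7, with one hydrogen on C2 and one on C7. The second is the lactone link: C1, which carries the carbonyl oxygen and is joined to C3, and the ring oxygen O4, which is joined to C6. The third is a saturated pair of carbons: a methylene group on C3 and, on C6, the carbon that bears one hydrogen and the thiazole ring. That ring is attached through its carbon between nitrogen and sulfur.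

C3 therefore has no hydrogen. Its four bonds go to the ester carbon, C1, C2 and the methylene group. C6 has one hydrogen, and its other bonds go to O4, C7 and the thiazole-bearing carbon.

Two bonds break in this step: C3-C1 and C6-O4. These are the two bonds that tie the lactone link to the bridgeheads, so C1 departs with O4 and the carbonyl oxygen as carbon dioxide, `O=[C:1]=[O:4]`. Within that small molecule, O4-C1 rises to a double bond.

In the remaining ring, C3-C2 rises to a double bond, C7-C6 rises to a double bond, and C2-C7 drops to a single bond. The product `COC(=O)[C:3]1=[CH:2][CH:7]=[CH:6][C@H](c2nccs2)C1` is a cyclohexadiene, and its ring has six carbons. Its two double bonds are conjugated, and the methyl ester now sits on an alkene carbon, C3. The methylene group and the thiazole-bearing carbon stay saturated, and they link C3 and C6 as they did in the reactant. The thiazole ring and the ester group come through the step with their own bonds as drawn.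

How far a bond has come means the share that it has made of its change in Wiberg bond order between the path's two ends; energies are electronic, at B3LYP-D3(BJ)/def2-SVP, in the gas phase, counted from the minimum at the reactant end of the path. The barrier comes to 30.3 kcal/mol, the reaction energy to -17.5 kcal/mol. The saddle point has C3-C1 at 1.87 Å (bond order 0.52) and C6-O4 at 2.10 Å (bond order 0.30). 55%: so far, on the mean, the two breaking bonds have come at the saddle point; over 246 steps of the class, computed alike, the median is 54%, and the middle eight tenths run from 53% to 55%: this step lies at the upper edge of that span, within a point of its end. Up to a reaction energy of -9.5 kcal/mol, their median, these steps make up the more downhill half, with saddle points at a median of 54%; the other half at 54%: within a point of each other: in this class the two halves do not part; this step is of the more downhill half. Three classes, computed alike and ordered by their median reaction energies, each with that median and, behind it, the median of how far the bonds have come at its saddle points: a 1,3-dipolar cycloaddition of a carbonyl oxide to an alkene, 105 steps: -52.4 kcal/mol, 21%; this step's class, 246 steps: -9.5 kcal/mol, 54%; a 1,5-shift of a silyl group between the two oxygens of a silyl enol ether of a 1,3-dicarbonyl compound, 49 steps: +0.7 kcal/mol, 50%. Over the steps of this step's class the bond in C3-C1's place is the further along at the saddle point in 0 of every 100, the one in C6-O4's place in 100; in 0 the two are level or no call can be made; in this step C6-O4 is the further along. Eight of ten or more of the steps of this step's class keep within one point of its median; allow for as much on a next step of the class. On the same geometries the more reliable ωB97M-V/def2-TZVP gives this step a barrier of 37.4 kcal/mol and a reaction energy of -13.1 kcal/mol.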